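A: On seeing the structures, the forecaster thought of a hydrogen shift and a ring closure packed into one event. The reactant is `[H]/N=[CH:2]\[C:1](N)=[CH:9]\C` and the product is `[H]/N=[C:2]1/[CH:1](N)[CH:9]1C`.

B: Read the bonds off for me.

A: H2 sits on C2 in the reactant and on C1 in the product. C2-H2 breaks and C1-H2 forms. C2-C9 forms, so a ring of three carbons closes, made of C1, C2 and C9. C1 carries the amino group on both sides, and C9 carries the methyl group. The reacting atoms at the saddle point make a ring of four: C1, C2, C9 and H2.

B: What did the forecaster make of the cost?

A: The forecaster reasoned that the reactant would be stabilised by conjugation along its chain, helped by the amino group. It reasoned that all of this would be gone in the product, which it pictured as an unhappy small ring as well. The forecaster pictured the shifting hydrogen as bridged and poorly held by either carbon. It thought the amino group would give no real help to C1 in taking up the hydrogen. On all this the forecaster expected a very costly step.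

B: And the look of the transition state?

A: The forecaster judged the reaction to be strongly unfavourable in energy, and it inferred that the transition state should be late. The hydrogen was expected to lie between the two carbons, somewhat nearer to the carbon that receives it.

B: Geometry, then. Where does the hydrogen sit?

A: The calculation gives 1.60 Å for C1-H2 and 1.62 Å for C2-C9 and 1.23 Å for C2-H2 at the transition state.

B: How far has each bond come?

A: A word on definitions: the bond orders are of Wiberg's kind, in the IAO basis and the charges are IAO charges, at B3LYP-D3(BJ)/def2-SVP on the data set's geometries. On the hydrogen's two bonds: C2-H2 has made 40% of its change in bond order at the transition state, and C1-H2 has made 28% of its change in bond order. On the ring bond: C2-C9 has made 81% of its change in bond order. For the whole set, the three forming and breaking bonds have made 50% of their change in bond order on average.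

B: And C1-C9, the bond drawn double in the reactant?

A: The calculation gives C1-C9 with a bond order of 1.02 at the transition state.

B: Now the energies. Under which convention?

A: For the energies, what follows is electronic energy at B3LYP-D3/TZVP in the gas phase wherever nothing else is named, with each barrier counted from the reactant as the data set optimised it on its own. The energies are the RGD1 data set's own, at B3LYP-D3/TZVP; the set assigned the saddle point to this reaction with a trained classifier and reports no path followed from it at a DFT level; bond orders and charges are ours, at B3LYP-D3(BJ)/def2-SVP on the data set's geometries. The calculation gives a barrier of 88.9 kcal/mol in electronic energy at B3LYP-D3/TZVP in the gas phase (above the reactant as the data set optimised it on its own).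

B: What of the two sides?

A: The calculation gives a reaction energy of 30.1 kcal/mol in electronic energy at B3LYP-D3/TZVP in the gas phase (between the molecules of the two sides, each as the data set optimised it on its own). For the way back it gives a 58.7 kcal/mol reverse barrier in electronic energy at B3LYP-D3/TZVP in the gas phase (above the product as the data set optimised it on its own).

B: Take the guesses one at a time. The barrier?

A: On the height: the blind forecast of 72.0 kcal/mol for the barrier in electronic energy at B3LYP-D3/TZVP in the gas phase (above the reactant as the data set optimised it on its own) came out 16.9 kcal/mol too low.

B: The position of the transition state?

A: On that point, the blind forecast that the transition state would be late does not hold: the transition state is central.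

B: The two bonds to hydrogen?

A: For the forming one, the blind forecast of 1.32 Å for C1-H2 at the transition state came out 0.28 Å too short. For the breaking one, the forecast of 1.38 Å for C2-H2 came out 0.15 Å too long, which counts as a hit.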